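`O=[C:7]=[CH:2]Br.FC(F)[CH:6]=[O:1]`

Both reactions begin from the same molecule, `O=[C:7]=[CH:2]Br`, and both bring it to a carbonyl compound in which C6 carries one hydrogen and a double bond to O1. For the difluoromethyl member the reaction as drawn is `O=[C:7]=[CH:2]Br.FC(F)[CH:6]=[O:1]>>O=[C:7]1[C@H:2](Br)[C@H:6](C(F)F)[O:1]1`. The product `O=[C:7]1[O:1][C@@H:6](C(F)F)[C@H:2]1Br` contains a four-membered ring, and `N#Cc1cccc([C@H:6]2[O:1][C:7](=O)[C@H:2]2Br)c1` contains the same ring. In both reactions C2-C6 forms and C7-O1 forms in the same step, while C2-C7 drops to a single bond and C6-O1 drops to a single bond. The bromine stays on C2 throughout.

One thing differs: the group on C6. It is difluoromethyl in `[O:1]=[CH:6]C(F)F` and 3-cyanophenyl in `N#Cc1cccc([CH:6]=[O:1])c1`. C6 gains a bond in the reaction, and the changed group is attached directly to it, on a reacting atom.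

This exchange opens several questions. How high is the barrier in each member? How far has each new bond come at the transition state, both C2-C6 at the carbon that carries the group and C7-O1, which does not involve that carbon? How evenly do the bonds change, where does each step end, and what charge sits on the atoms of C7-O1?

Unless something else is named, an energy here is an electronic energy at ωB97M-V/def2-TZVP on geometries from B3LYP-D3(BJ)/def2-SVP in the gas phase, and a barrier is counted from the separated molecules. In the calculation, from the difluoromethyl member to the 3-cyanophenyl member the barrier in electronic energy above the separated molecules at ωB97M-V/def2-TZVP//B3LYP-D3(BJ)/def2-SVP in the gas phase goes up by 1.9 kcal/mol, from 18.5 kcal/mol to 20.4 kcal/mol. Set beside that difference in the calculation, the barrier in electronic energy above the separated molecules at B3LYP-D3(BJ)/def2-SVP in the gas phase for the difluoromethyl member, 14.5 kcal/mol, and that for the 3-cyanophenyl member, 14.5 kcal/mol, are about the same.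

Now the two saddle points. Bond orders are Wiberg bond orders in the IAO basis and charges are IAO charges, at B3LYP-D3(BJ)/def2-SVP. Looking at their position on the path, the transition state is early in both members. The overall progress comes next: the two members are about the same in the mean share of their change in bond order that the two forming bonds have made, the charge on C2 and the charge on C6, all at the transition state.

Which of C2-C6 and C7-O1 has come further in the 3-cyanophenyl member? Here C7-O1 is further along than C2-C6 at the transition state of the 3-cyanophenyl member. And how evenly do the bonds change in each member? As computed, the synchronicity at the transition state of the difluoromethyl member, 0.94, is larger than that at the transition state of the 3-cyanophenyl member, 0.66.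

Where does each step end? The calculation places the ends of the two steps as follows in energy terms: the reaction energy in electronic energy between the separate, relaxed molecules of the two sides at ωB97M-V/def2-TZVP//B3LYP-D3(BJ)/def2-SVP in the gas phase for the difluoromethyl member, -38.8 kcal/mol, is lower than that for the 3-cyanophenyl member, -33.2 kcal/mol.

C7 and O1 are the two atoms that remain to be examined. At C7, the charge on C7 at the transition state of the 3-cyanophenyl member, 0.44 e, is more negative than that at the transition state of the difluoromethyl member, 0.47 e. At O1, the charge on O1 at the transition state of the difluoromethyl member, -0.42 e, is more negative than that at the transition state of the 3-cyanophenyl member, -0.38 e.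

Does the charge on O1 go along with the barrier in this pair?

In this pair the lower barrier in electronic energy above the separated molecules at ωB97M-V/def2-TZVP//B3LYP-D3(BJ)/def2-SVP in the gas phase goes with the more negative charge on O1 at the transition state.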